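`CC(=O)[N-:9]/[N+:6](C)=[N:2]/C(F)F.C[C:4]#[CH:3]>>CC(=O)[N:9]1[N:6](C)[N:2](C(F)F)[C:4](C)=[CH:3]1`

`CC(=O)[N-:9]/[N+:6](C)=[N:2]/C(F)F.Cl[C:4]#[CH:3]>>CC(=O)[N:9]1[N:6](C)[N:2](C(F)F)[C:4](Cl)=[CH:3]1`

Each of the two reactions drawn here, read from left to right, is a 1,3-dipolar cycloaddition of an azimine to an alkyne.

In both the methyl member and the chloro member, the same azimine is the dipole, with its three nitrogen atoms in the chain N9, N6, N2. N9 carries an acetyl group and a formal negative charge; N6 carries a methyl group and a formal positive charge; N2, joined to N6 by a double bond, carries a difluoromethyl group. The partner in each reaction is a terminal alkyne, with hydrogen on C3. Two bonds form in each reaction, N2-C4 and N9-C3, and no bond breaks as drawn. The N2-N6 bond drops to a single bond, and the triple bond C4-C3 becomes a double bond. The one group that is changed stands on C4, an atom that gains a bond: the methyl member has a methyl group there, the chloro member a chlorine atom. Each product is a neutral five-membered ring of N9, N6, N2, C4 and C3. The acetyl, methyl and difluoromethyl groups stay on their nitrogen atoms, and the varied group stays on C4.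

Two barriers that lie 1.0 kcal/mol or less apart count as too close to call; for either member a barrier is the height above the separated molecules; the numbers compared are barriers at B3LYP-D3(BJ)/def2-SVP in the gas phase; both kinds of energy are asked on one set of geometries, optimised at B3LYP-D3(BJ)/def2-SVP, with the harmonic frequencies from there; the free energies are for 298.15 K, each molecule taken as an ideal gas at 1 atm; from two separated molecules a barrier in free energy also counts the free motion that is lost when the two move as one at the saddle point, which the electronic energy leaves out. For the methyl member the barrier in electronic energy is 8.1 kcal/mol, for the chloro member it is 8.2 kcal/mol; with 0.1 kcal/mol between the two, the barriers are too close to call. The methyl member's barrier stands at 21.9 kcal/mol and the chloro member's at 19.3 kcal/mol in free energy; the chloro member's is the lower by 2.6 kcal/mol. Between electronic energy and free energy the two barriers move by +13.8 kcal/mol (the methyl member) and +11.1 kcal/mol (the chloro member); taken as the chloro member's barrier less the methyl member's, the gap is +0.1 kcal/mol in electronic energy and -2.6 kcal/mol in free energy, a move of 2.7 kcal/mol. Taking the counted pairs of the class together, 532 pairs of 359 reactions, by size, the median move is 13.1 kcal/mol for a barrier and 0.5 kcal/mol for a gap, and eight gaps of ten move by 1.0 kcal/mol or less; where the gap is called in electronic energy, in 355 pairs, the order holds in free energy in 315, turns in 1 and is too close to call in 39; this pair is one of those counted. For a further pair of this class, the gap in electronic energy stands for the gap in free energy, give or take 1.0 kcal/mol in eight cases of ten; against a gap's 0.5 kcal/mol, a barrier's own median move is 13.1 kcal/mol: twice as much or more; these numbers leave aside how near the harmonic treatment comes to the truth. Worked on this pair: a move of 2.7 kcal/mol, beyond the 1.0 kcal/mol that eight of ten keep; and an order that cannot be called in electronic energy is called in free energy: the lower barrier is the chloro member's.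

How often such an estimate holds was counted on some computed cases of the class; for further cases it may hold less often.

On the same geometries the more reliable ωB97M-V/def2-TZVP gives electronic barriers of 15.1 kcal/mol for the methyl member and 14.2 kcal/mol for the chloro member.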